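`CC(=O)O[C:8]([CH:3]=[CH2:7])=[CH2:4].FC[CH:1]=[O:2]>>CC(=O)O[C:8]1=[CH:3][CH2:7][C@@H:1](CF)[O:2][CH2:4]1`

`Br[C:8]([CH:3]=[CH2:7])=[CH2:4].FC[CH:1]=[O:2]>>FC[C@H:1]1[CH2:7][CH:3]=[C:8](Br)[CH2:4][O:2]1`

The pair shown is made of two reactions of a single class: each time, from left to right as drawn, a hetero-Diels-Alder reaction of a diene with a heterodienophile.

Both the acetoxy member and the bromo member take fluoroacetaldehyde as one partner, with its carbon-oxygen double bond C1-O2, and a four-carbon diene as the other, whose chain runs C4, C8, C3, C7 with double bonds at C8-C4 and C7-C3. On the right-hand side of each stands one molecule, a six-membered ring of O2, C1, C7, C3, C8 and C4, with the fluoromethyl group on C1. That ring has two bonds the left-hand side lacks: C7-C1 forms and C4-O2 forms. C7-C3, C8-C4 and C1-O2 each drop to a single bond, and C3-C8 rises to a double bond. The one group changed is the substituent on C8: the acetoxy member has an acetoxy group there, attached through its ester oxygen, and the bromo member has a bromine atom. On the left-hand side that group sits on a diene carbon; on the right-hand side it sits on the ring double bond C3-C8. Its carbon, C8, is an atom whose bonds change, through C3-C8 and C8-C4, and it stands next to C4, an end of the new C4-O2 bond.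

Which member has the lower, that is the more negative, reaction energy is said only for differences above 1.0 kcal/mol; the four reaction energies are electronic energies, computed for the gas phase; both reaction energies are defined alike: the difference between the separate, relaxed molecules of the two sides, with the left-hand side subtracted; the four numbers rest on the structures optimised at B3LYP-D3(BJ)/def2-SVP.

At B3LYP/def2-SVP the reaction energy of the acetoxy member is -25.0 kcal/mol and that of the bromo member -26.1 kcal/mol: the bromo member is lower in reaction energy by 1.1 kcal/mol.

At B3LYP-D3(BJ)/def2-SVP the acetoxy member shows a reaction energy of -30.4 kcal/mol, the bromo member one of -31.2 kcal/mol: too close to call, the difference being 0.8 kcal/mol.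

The difference, the bromo member's reaction energy less the acetoxy member's, is what a formal exchange would cost or give: the bromo member's reaction forwards together with the acetoxy member's backwards.

The shifts from B3LYP/def2-SVP to B3LYP-D3(BJ)/def2-SVP are -5.4 kcal/mol (the acetoxy member) and -5.1 kcal/mol (the bromo member); the difference reads -1.1 kcal/mol at B3LYP/def2-SVP and -0.8 kcal/mol at B3LYP-D3(BJ)/def2-SVP and so changes by 0.3 kcal/mol.

The count for this class covers 1,499 pairs built from 1,358 reactions: signs aside, the median is 6.8 kcal/mol for a reaction energy's shift and 0.4 kcal/mol for a difference's change, and 1.3 kcal/mol bounds the change in eight pairs out of ten; a lower member is named at B3LYP/def2-SVP in 1,148 pairs; at B3LYP-D3(BJ)/def2-SVP that member stays lower in 1,013, gives way in 6, and the call is too close in 129; this pair was itself counted for the class.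

For a pair of the class that was not counted, no correction is applied: the difference at B3LYP/def2-SVP is taken over at B3LYP-D3(BJ)/def2-SVP, and eight times out of ten that misses by 1.3 kcal/mol or less; the ranking is kept in 1,013 of 1,148 ranked pairs; a difference changes by 0.4 kcal/mol in the median, a reaction energy on its own shifts by 6.8 kcal/mol: at least twice as much; the counts compare one setting with the other and give no verdict on either level.

The rule, applied to this pair, misses by 0.3 kcal/mol, within the 1.3 kcal/mol allowed; at B3LYP/def2-SVP the lower reaction energy belongs to the bromo member; at B3LYP-D3(BJ)/def2-SVP the call is too close.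

How often such an estimate holds was counted on some computed cases of the class; for further cases it may hold less often.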